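The question: what is the barrier of the step below, from which starting point is it counted, and what does the number become at other levels of theory?

In `COB(OC)[C:4]1=[CH:9][C@H:8]2[O:5][C:3](=O)[C@:1]1(C(F)(F)F)[CH:7]=[CH:2]2>>O=[C:3]=[O:5].COB(OC)[c:4]1[c:1](C(F)(F)F)[cH:7][cH:2][cH:8][cH:9]1`, C1 is a bridgehead that carries the trifluoromethyl group and is bonded to the carbonyl carbon C3, while C8, the other bridgehead, carries one hydrogen and is bonded to the ring oxygen O5. Next to C1 stands C4, which carries the boron atom with its two methoxy groups; C4 is double-bonded to C9, and C9 is bonded to C8. A second carbon bridge, C7 double-bonded to C2, also links C1 and C8.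

Read from left to right, C1-C3 breaks and C8-O5 breaks. C3 departs with O5 and its carbonyl oxygen as `O=C=O`, and the remaining carbons stay behind as the ring of `COB(OC)c1ccccc1C(F)(F)F`, with the boron group and the trifluoromethyl group on neighbouring atoms. As drawn, from left to right, this step is a retro-Diels-Alder loss of carbon dioxide from the bicyclic adduct of a 2-pyrone and an alkyne.

How high is the saddle point of this step, and what is its zero? Barriers are counted from the reactant at its lowest located minimum; unless something else is named they are given in electronic energy, in the gas phase, at ωB97M-V/def2-TZVP//B3LYP-D3(BJ)/def2-SVP. On that count the step has a barrier of 18.8 kcal/mol in electronic energy above the reactant at its lowest located minimum at ωB97M-V/def2-TZVP//B3LYP-D3(BJ)/def2-SVP in the gas phase.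

One molecule goes in, so no pair of separated partners enters the count. A further starting point remains, the end of the path on the reactant side. The climb from there comes out as a barrier of 18.8 kcal/mol in electronic energy above the minimum at the reactant end of the path at ωB97M-V/def2-TZVP//B3LYP-D3(BJ)/def2-SVP in the gas phase.

What do other levels make of the same geometries? Keeping the structures of the saddle point and of the minima on both sides as B3LYP-D3(BJ)/def2-SVP gave them, the barrier in electronic energy above the reactant at its lowest located minimum in the gas phase is 13.7 kcal/mol at B3LYP-D3(BJ)/def2-SVP, 12.4 kcal/mol at B3LYP-D3(BJ)/def2-TZVP, 17.8 kcal/mol at ωB97X-D/def2-TZVP and 18.8 kcal/mol at ωB97M-V/def2-TZVP. Each shift is taken against the level of the geometries. On the first comparison, in electronic energy in the gas phase, the change from B3LYP-D3(BJ)/def2-SVP to B3LYP-D3(BJ)/def2-TZVP//B3LYP-D3(BJ)/def2-SVP lowers the barrier, counted from the reactant at its lowest located minimum, by 1.3 kcal/mol. On the second, in electronic energy in the gas phase, the change from B3LYP-D3(BJ)/def2-SVP to ωB97X-D/def2-TZVP//B3LYP-D3(BJ)/def2-SVP raises the barrier, counted from the reactant at its lowest located minimum, by 4.1 kcal/mol.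

Where does the step lead? The calculation arrives at a -52.9 kcal/mol reaction energy in electronic energy between the minima at the two ends of the path at B3LYP-D3(BJ)/def2-SVP in the gas phase. The step ends with a -47.6 kcal/mol reaction energy in electronic energy between the minima at the two ends of the path at ωB97M-V/def2-TZVP//B3LYP-D3(BJ)/def2-SVP in the gas phase.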